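The bonds to be made and broken stand in the drawn reaction `C/[N:4]=[C:7](\C(F)F)[O:3][C:8](C)=O>>C[N:4]([C:7](C(F)F)=[O:3])[C:8](C)=O`: N4-C8 forms and O3-C8 breaks. As drawn, from left to right, this step is a Mumm rearrangement. The reactant is a neutral open-chain molecule. C7 carries N4 through a double bond, O3 through a single bond, and a difluoromethyl group, whose carbon bears two fluorine atoms and one hydrogen. N4 bears a methyl group. O3 links C7 to C8, the carbonyl carbon of an acetyl group. In the reactant N4 has two carbon partners; in the product it has three: its methyl group, C7 and C8. C7-O3 rises to a double bond, and C7-N4 drops to a single bond. The product is an imide, with C7 and C8 as the two carbonyl carbons on N4 and O3 as the carbonyl oxygen of C7. All barriers rest on electronic energies from B3LYP-D3(BJ)/def2-SVP; the zero of every barrier is the reactant at its lowest located minimum; no structure was relaxed in a solvent model: each such model acts on the gas-phase geometries as they are. In a conductor-like polarizable continuum model of acetonitrile this step's barrier is 19.0 kcal/mol; in the SMD (solvation model based on density) continuum model of acetonitrile it is 18.8 kcal/mol; that makes a shift of -0.2 kcal/mol. With 155 steps of this class counted, the barrier shifts by a median of -0.5 kcal/mol, in eight of ten steps by -0.8 kcal/mol to -0.3 kcal/mol; this step belongs to those counted and lies above that span. As for a further step of this class, take 0.5 kcal/mol off its barrier in the conductor-like model of acetonitrile to estimate the one in the SMD model of acetonitrile; that estimate has a margin of 0.3 kcal/mol (so far does the span reach from its median); that margin is on the change of model alone; at 0.3 kcal/mol the margin is over half of the median's 0.5 kcal/mol: the rule says which way the barrier shifts rather than how far. This step's barrier by the rule is 19.0 kcal/mol less 0.5 kcal/mol, which is 18.5 kcal/mol, while the SMD model of acetonitrile gives 18.8 kcal/mol, so that 0.3 kcal/mol lies between the two, inside the margin; the barrier in the conductor-like model of acetonitrile, left as it is, lies 0.2 kcal/mol from the value computed in the SMD model of acetonitrile: nearer than the rule's estimate; the margin goes by the span's longer side, so a step past the end that lies nearer the median may still be inside it.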